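Look at what sits on the reacting atoms before you think about anything else. Here is the step as drawn: `Brc1ccc([CH2:9][OH:7])cc1.CC(C)[CH:6]=[O:1]>>Brc1ccc([CH:9]=[O:7])cc1.CC(C)[CH2:6][OH:1]`. On the left you have two molecules. C9 carries a benzene ring with a bromine atom on it, two hydrogens, one of them H9, and the oxygen O7, and O7 bears H7. C6 carries an isopropyl group and one hydrogen, and it is joined by a double bond to O1. What changes between the two sides? Compare them atom by atom. H9 has left C9 and stands on C6, and H7 has left O7 and stands on O1. So two bonds form, H9-C6 and H7-O1, and two break, H9-C9 and O7-H7. C9-O7 rises to a double bond, and C6-O1 drops to a single bond. The step drawn here, read from left to right, is an uncatalysed transfer of two hydrogens from an alcohol to a carbonyl group.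

Where do the structures of this case come from? The saddle point and the minima on both sides were optimised at B3LYP-D3(BJ)/def2-SVP, and that is the geometry's own level. Every other level you meet today is a single point on those same geometries. That leaves two open questions. How high is the barrier for moving H9 and H7? And how far does that number differ from one level to the next? For everything that comes now, unless something else is named, an energy here is an electronic energy at B3LYP-D3(BJ)/def2-SVP in the gas phase, and a barrier is counted from the separated molecules.

Take the shifts before the barriers. One level keeps the functional and changes the basis set. What happens there? Going from B3LYP-D3(BJ)/def2-SVP to B3LYP-D3(BJ)/6-31G(d)//B3LYP-D3(BJ)/def2-SVP, in electronic energy in the gas phase, raises the barrier, counted from the separated molecules, by 2.5 kcal/mol. The other three levels share one basis set and differ in functional. What does each of them do? Take them one at a time. Next, going from B3LYP-D3(BJ)/def2-SVP to M06-2X/def2-TZVP//B3LYP-D3(BJ)/def2-SVP, in electronic energy in the gas phase, raises the barrier, counted from the separated molecules, by 8.0 kcal/mol. Then, going from B3LYP-D3(BJ)/def2-SVP to PBE0-D3(BJ)/def2-TZVP//B3LYP-D3(BJ)/def2-SVP, in electronic energy in the gas phase, raises the barrier, counted from the separated molecules, by 1.3 kcal/mol. Finally, going from B3LYP-D3(BJ)/def2-SVP to ωB97X-D/def2-TZVP//B3LYP-D3(BJ)/def2-SVP, in electronic energy in the gas phase, raises the barrier, counted from the separated molecules, by 7.6 kcal/mol.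

You have the differences, so what are the barriers themselves? Keep the same order of levels, with the geometry's own level at the head: on the geometries optimised at B3LYP-D3(BJ)/def2-SVP, the saddle point's and those of the minima on both sides, the barrier in electronic energy above the separated molecules in the gas phase comes to 16.3 kcal/mol at B3LYP-D3(BJ)/def2-SVP, 18.8 kcal/mol at B3LYP-D3(BJ)/6-31G(d), 24.3 kcal/mol at M06-2X/def2-TZVP, 17.6 kcal/mol at PBE0-D3(BJ)/def2-TZVP and 23.9 kcal/mol at ωB97X-D/def2-TZVP.

Now leave the saddle point and ask how the two sides of the drawing stand to each other. The calculation starts with a reaction energy in electronic energy between the separate, relaxed molecules of the two sides at B3LYP-D3(BJ)/def2-SVP in the gas phase that comes to -3.5 kcal/mol. With the other basis set there is a reaction energy in electronic energy between the separate, relaxed molecules of the two sides at B3LYP-D3(BJ)/6-31G(d)//B3LYP-D3(BJ)/def2-SVP in the gas phase that comes to -3.7 kcal/mol. The first of the three remaining levels brings a reaction energy in electronic energy between the separate, relaxed molecules of the two sides at M06-2X/def2-TZVP//B3LYP-D3(BJ)/def2-SVP in the gas phase that comes to -2.3 kcal/mol. Next comes a reaction energy in electronic energy between the separate, relaxed molecules of the two sides at PBE0-D3(BJ)/def2-TZVP//B3LYP-D3(BJ)/def2-SVP in the gas phase that comes to -2.8 kcal/mol. The last of them brings a reaction energy in electronic energy between the separate, relaxed molecules of the two sides at ωB97X-D/def2-TZVP//B3LYP-D3(BJ)/def2-SVP in the gas phase that comes to -2.5 kcal/mol.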